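Student: If a methoxymethyl group goes onto the ring that throws out nitrogen, what does it change in that step?

Tutor: Start with the hydrogen member as drawn: `C1C[C@H:1]2[N:3]=[N:6][C@@H:4]1[CH:8]=[N:7]2>>C1C[CH:1]=[N:7][CH:8]=[CH:4]1.[N:6]#[N:3]`. Read the labels with care. Three bridges join C1 and C4: one holds N3 and N6, one holds N7 and C8, and the third holds two plain carbons. C4-N6 and N3-C1 break, and N3 and N6 leave as a molecule of nitrogen. C4-C8 rises to a double bond, C1-N7 rises to a double bond, N3-N6 rises to a triple bond, and N7-C8 drops to a single bond. What stays behind is the six-membered ring `C1=CN=CCC1`.

Now the one change: `COC[C@@H]1C[C@H:1]2[N:3]=[N:6][C@@H:4]1[CH:8]=[N:7]2`. The methoxymethyl group replaces a hydrogen on the bridge of two plain carbons. The carbon that carries it is bonded directly to C4, and a methylene stands between that carbon and C1. The group therefore sits on no atom that gains or loses a bond; it stands next to one.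

That leaves several open questions. What happens to the barrier? How long is C4-N6, the bond beside the group, at the transition state? How long is N3-C1 there? Where does the step end?

Take the barrier to begin with. Unless something else is named, an energy here is an electronic energy at ωB97M-V/def2-TZVP on geometries from B3LYP-D3(BJ)/def2-SVP in the gas phase, and a barrier is counted from the reactant at its lowest located minimum. In the calculation, going from the hydrogen member to the methoxymethyl member raises the barrier in electronic energy above the reactant at its lowest located minimum at ωB97M-V/def2-TZVP//B3LYP-D3(BJ)/def2-SVP in the gas phase by 1.4 kcal/mol, from 11.4 kcal/mol to 12.8 kcal/mol.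

Now look at the transition states themselves. The bond orders are of Wiberg's kind, in the IAO basis, at B3LYP-D3(BJ)/def2-SVP. C4-N6 stands beside the group, and it is the bond to look at at once. N3-C1 has a methylene between it and the group's carbon. The two are best read as a pair, one member at a time. N3-C1 at the transition state of the hydrogen member, 1.79 Å, is shorter than C4-N6, 1.86 Å, and C4-N6 and N3-C1 are about equally far along at the transition state of the hydrogen member. Turning to the methoxymethyl member, C4-N6 at the transition state of the methoxymethyl member, 1.86 Å, is longer than N3-C1, 1.79 Å, and at the transition state of the methoxymethyl member, C4-N6 and N3-C1 are about equally far along.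

Where on the path do these saddle points lie? The transition state is early in both members. Across the pair, the two members are about the same in the C4-N6 distance, the N3-C1 distance, the share of its change in bond order that C4-N6 has made and the share of its change in bond order that N3-C1 has made, all at the transition state.

The step ends with nitrogen and a six-membered ring, which in the substituted case is `COC[C@H]1C=CN=CC1`. In the calculation, the reaction energy in electronic energy between the separate, relaxed molecules of the two sides at ωB97M-V/def2-TZVP//B3LYP-D3(BJ)/def2-SVP in the gas phase for the hydrogen member, -33.2 kcal/mol, and that for the methoxymethyl member, -33.2 kcal/mol, are about the same.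

The geometries come with barriers of their own, and the barrier in electronic energy above the reactant at its lowest located minimum at B3LYP-D3(BJ)/def2-SVP in the gas phase for the hydrogen member, 7.7 kcal/mol, is lower than that for the methoxymethyl member, 9.1 kcal/mol.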